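The forecaster had before it the two drawn structures, the list of bonds that change, and the level and medium of the calculation; it had no energy, no length and no bond order. The reactant is `[H]/N=C(/C=O)CC(=O)N(C)C`, an open chain in which an aldehyde group and a methylene group both hang on an imine carbon, and the methylene group carries a dimethylamide group. The product is `[H]/N=C1\C=C([O-])[N+](C)(C)[C@@H]1O`, a ring of five atoms with a formal positive charge on nitrogen and a formal negative charge on oxygen. With labels the step reads `[H]/N=C(/[CH:6]=[O:9])[CH2:1][C:7](=O)[N:3](C)C>>[H]/N=C1/[C@@H:6]([OH:9])[N+:3](C)(C)[C:7]([O-])=[CH:1]1`. Three bonds change as drawn: N3-C6 forms and closes the ring, O9-H1 forms, and C1-H1 breaks. The reacting atoms make up a ring of six atoms at the transition state.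

From these structures the forecaster reasoned that the amide nitrogen should be a poor nucleophile, since it thought the lone pair to be shared with the neighbouring carbonyl group. It reasoned that pushing this nitrogen onto the aldehyde carbon would create an ammonium centre and place negative charge on the amide oxygen. The forecaster argued that such a separation of charge should be costly where no solvent is present, so that the product should lie above the reactant and the transition state should look like the product. The forecaster also judged that the hydrogen would have to leave a carbon that is not especially acidic, with no outside base to help; it was mistaken about the acidity, since C1 is activated by both the imine and the amide carbonyl group. It expected some relief from conjugation of the developing negative charge on carbon with the imine and the emerging enolate, and it thought that this would keep the barrier from being greater still. From the late position the forecaster inferred that the carbon-hydrogen bond should be stretched considerably and that the new oxygen-hydrogen bond should already be close to its final length.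

The geometry comes before the energy. At the reactant end of the path the calculation gives C1-H1 measuring 1.10 Å at the reactant end of the path. The saddle point shows lengths of 1.70 Å for N3-C6 and 1.38 Å for O9-H1 and 1.36 Å for C1-H1 at the transition state. For the two new bonds the calculation then gives N3-C6 measuring 1.50 Å at the product end of the path and O9-H1 measuring 0.99 Å.

How far has each bond travelled at the saddle point? For what comes next, charges are IAO charges and bond orders are Wiberg bond orders in the IAO basis. The calculation gives an N3-C6 bond order of 0.66 at the transition state, an O9-H1 bond order of 0.34 and a C1-H1 bond order of 0.48. On the scale that runs from reactant to product, N3-C6 has covered 73% of the way to its product bond order, while O9-H1 has covered 44% of the way to its product bond order and C1-H1 has covered 48% of the way to its product bond order. For the ring closure against the hydrogen transfer, at the transition state, N3-C6 is further along than O9-H1, and at the transition state, C1-H1 and O9-H1 are about equally far along. As for the sequence, along the path N3-C6 changes before C1-H1, and along the path C1-H1 and O9-H1 change together. According to the calculation, the path runs in one stage. On average the three forming and breaking bonds stand at 55% of their change in bond order at the transition state.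

The charges tell where the electrons go while the hydrogen is in flight. On the aldehyde oxygen the calculation gives a charge of -0.35 e on O9 at the reactant end of the path and a charge of -0.57 e on O9 at the transition state. On the nitrogen it gives a charge of -0.17 e on N3 at the reactant end of the path and a charge of -0.07 e on N3 at the transition state.

Now the energies, with one convention: unless something else is named, an energy here is an electronic energy at B3LYP-D3(BJ)/def2-SVP in the gas phase, and a barrier is counted from the minimum at the reactant end of the path. The calculation gives a 43.7 kcal/mol barrier in electronic energy above the minimum at the reactant end of the path at B3LYP-D3(BJ)/def2-SVP in the gas phase. For the two ends of the path it gives a reaction energy of 5.7 kcal/mol in electronic energy between the minima at the two ends of the path at B3LYP-D3(BJ)/def2-SVP in the gas phase.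

There remain the four items to which the forecaster committed itself. On the height of the barrier, the blind forecast of 38.0 kcal/mol for the barrier in electronic energy above the minimum at the reactant end of the path at B3LYP-D3(BJ)/def2-SVP in the gas phase came out 5.7 kcal/mol too low. On the breaking bond to hydrogen, the blind forecast of 1.42 Å for C1-H1 at the transition state came out 0.06 Å too long, which counts as a hit. On the forming bond to hydrogen, the forecast of 1.18 Å for O9-H1 came out 0.20 Å too short. On the position of the saddle point along the path, the blind forecast that the transition state would be late does not hold: the saddle point is central.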